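Which bonds are made and which are lost can be read from the labels of the reaction as drawn: `CC[N-:7]/[N+:2](C)=[N:8]/C.[CH:4]#[CH:3]>>CC[N:7]1[N:2](C)[N:8](C)[CH:4]=[CH:3]1`. As drawn, from left to right, this step is a 1,3-dipolar cycloaddition of an azimine to an alkyne. N8-C4 and N7-C3 are the two new bonds, and each joins a terminal nitrogen of the azimine to one carbon of the alkyne. The azimine `CC[N-:7]/[N+:2](C)=[N:8]/C` is an open chain of three nitrogens, N7, N2 and N8. N7 is the end that carries the ethyl group and the formal negative charge, and N8 is the end that carries a methyl group. N2, in the middle, carries the other methyl group and the formal positive charge, and it is doubly bonded to N8. The alkyne `[CH:4]#[CH:3]` has one hydrogen on each of C3 and C4. What is lost is multiple-bond order: N8-N2 drops to a single bond, and C4-C3 drops to a double bond. The product `CC[N:7]1[CH:3]=[CH:4][N:8](C)[N:2]1C` is one molecule with no formal charge, built on a ring of five atoms: N7, N2, N8, C4 and C3. The class is one in which two molecules become one; the two reaction energies told here are taken between the separate, relaxed molecules of the two sides, as the product side's energy less the reactant side's; energies, geometries and harmonic frequencies alike come from B3LYP-D3(BJ)/def2-SVP, gas phase; 298.15 K, every species an ideal gas at 1 atm. In electronic energy the reaction energy is -55.8 kcal/mol, in free energy -40.2 kcal/mol: this step's correction comes to +15.6 kcal/mol. +12.4 kcal/mol is the entropy term by itself: two freely moving molecules have become one, which trades translation and rotation for vibration; the remaining +3.2 kcal/mol of the correction comes from zero-point energy and thermal enthalpy. Taking every class together, over 22,021 computed steps in which two molecules become one, none larger than 28 non-hydrogen atoms, +18.1 kcal/mol is the median correction, and from +16.1 kcal/mol to +19.7 kcal/mol lie four in five; for a similar step of a class not counted here: add 18.1 kcal/mol to its electronic reaction energy; margin 2.0 kcal/mol. That margin comes from the classes counted, most of them cycloadditions, and does not hold for every class: many steps that join two molecules add only about 15 kcal/mol. The 413 steps counted for this class have their median correction at +17.3 kcal/mol, and four in five of the corrections lie between +15.5 kcal/mol and +18.9 kcal/mol; the step told here stands inside that range. With the class known, add 17.3 kcal/mol to a further step's electronic reaction energy to get the one in free energy, with a margin of 1.8 kcal/mol (how far that range reaches from its median); the margins told here describe the correction's spread, not the reaction energy's accuracy. Worked on this step, the rule by the count of molecules gives -37.7 kcal/mol; computed: -40.2 kcal/mol; 2.5 kcal/mol apart, outside the count's margin of 2.0 kcal/mol. The class's rule on this step: -55.8 kcal/mol plus 17.3 kcal/mol gives -38.5 kcal/mol, 1.7 kcal/mol from the computed -40.2 kcal/mol, inside the class's margin of 1.8 kcal/mol; on this step the class's rule is the closer of the two.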